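A: Start with what is drawn. The reactant is `C[CH:2]([C:9]#N)[C:3](=O)[O:6]N`. C2 carries a methyl group, a hydrogen, the cyano carbon C9 and the acyl carbon C3. C3 has its carbonyl oxygen and is joined to O6, and O6 bears an amino group.

B: And the products?

A: `C[CH:2]=[C:3]=O` and `N#[C:9][O:6]N`. C2 and C3 stay joined and keep the methyl group and the carbonyl oxygen. O6 leaves with its amino group and takes the cyano group along.

B: Then name the bonds.

A: O6-C9 forms. C2-C9 breaks, and C3-O6 breaks. C2-C3 rises to a double bond. The reacting atoms C2, C3, O6 and C9 form a ring of four atoms at the transition state.

B: What would one expect from the structures alone?

A: The forecaster reasoned that the cyano carbon should attract the oxygen, so that O6 would swing toward C9 as the opening motion. It thought the carbon-carbon bond to the cyano group was a strong one, so its cleavage should wait until the oxygen was attached. The forecaster pictured two stages: attachment of the oxygen with loosening of the ester bond should come first, and expulsion from C2 should come second.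

B: And the position of the transition state?

A: The forecaster argued that the heavy atoms would have to be rearranged a good deal, so it expected a late transition state. It also expected a high barrier, since two strong bonds would break with no assistance.

B: Then walk along the path. State the conventions before anything else.

A: For the energies, what follows is electronic energy at B3LYP-D3(BJ)/def2-SVP in the gas phase wherever nothing else is named, with each barrier counted from the minimum at the reactant end of the path. For the bonding measures, bond orders are Wiberg bond orders in the IAO basis and charges are IAO charges.

B: Where do the three bonds of the ring stand in the opening part of the stretch?

A: Look at the ester bond beside the two bonds at C9: at 26% of the stretch of the path in which the bonds change the electronic energy at B3LYP-D3(BJ)/def2-SVP in the gas phase is 64.7 kcal/mol above the minimum at the reactant end of the path, with O6-C9 at 1.90 Å (bond order 0.19), C2-C9 at 1.48 Å (0.99), C3-O6 at 1.69 Å (0.68).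

B: Which of them moves out of the set?

A: Along the path C3-O6 changes before O6-C9. Likewise, along the path C2-C9 lags behind C3-O6.

B: That leaves the pair at C9.

A: On that pair, the blind forecast that O6-C9 would change before C2-C9 along the path has the numbers leaning its way: they put O6-C9 ahead in the opening part of the stretch, though not by enough on every measure for a firm call.

B: Where does the top of the path come?

A: In the calculation the transition state comes at 57% of the stretch of the path in which the bonds change. The blind forecast that the transition state would be late does not hold: judged by how far the bond changes have come, the transition state is central.

B: How high is it there?

A: The climb comes out as an 82.8 kcal/mol barrier in electronic energy above the minimum at the reactant end of the path at B3LYP-D3(BJ)/def2-SVP in the gas phase. A second functional on the same geometry gives an 87.9 kcal/mol barrier in electronic energy above the minimum at the reactant end of the path at ωB97M-V/def2-TZVP//B3LYP-D3(BJ)/def2-SVP in the gas phase.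

B: Set that against the estimate.

A: As to the height, the blind forecast of 45.0 kcal/mol for the barrier in electronic energy above the minimum at the reactant end of the path at B3LYP-D3(BJ)/def2-SVP in the gas phase came out 37.8 kcal/mol too low.

B: Does the path pause anywhere between the ends?

A: The blind forecast that the path would run in two stages does not hold: the path runs in one stage.

B: Then finish at the product end. What is there to look at in the two fragments?

A: The new bond from the oxygen to the cyano carbon, and the two separations across the former ring: at 100% of the stretch of the path in which the bonds change the electronic energy at B3LYP-D3(BJ)/def2-SVP in the gas phase is 61.6 kcal/mol above the minimum at the reactant end of the path, with O6-C9 at 1.31 Å (bond order 1.11), C2-C9 at 2.35 Å (0.09), C3-O6 at 2.51 Å (0.02).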